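`[OH:5][CH3:2].C=C(C)[C:4](O)=[O:6]`

Study notes, for later. On one side stands C2, bearing two further hydrogens besides H2 and joined to O5, which carries H5; on the other stands the carboxylic carbon C4, with a hydroxyl group and the carbonyl oxygen O6, and next to C4 an alkene carbon that bears a methyl group and a terminal methylene. The step as drawn: `[OH:5][CH3:2].C=C(C)[C:4](O)=[O:6]>>[O:5]=[CH2:2].C=C(C)[CH:4](O)[OH:6]`. A carbon-hydrogen bond forms, a hydrogen-oxygen bond forms, a carbon-hydrogen bond breaks, a hydrogen-oxygen bond breaks, a carbon-oxygen single bond becomes a double bond and a carbon-oxygen double bond becomes a single bond: this pattern the step shares with the other members of its class, steps that start from two molecules, all from a public data set, all recomputed alike. The sorting looks at the changing bonds and at which of them share an atom, at nothing beyond in the molecules; the members hold up to 9 non-hydrogen atoms. Methanol, `[CH3:2][OH:5]`, brings H5 on O5 and H2 on C2; methacrylic acid, `C=C(C)[C:4](=[O:6])O`, brings C4 and O6. H2 passes from carbon to carbon: C2-H2 breaks and H2-C4 forms. H5 passes from oxygen to oxygen: O5-H5 breaks and H5-O6 forms. C2-O5 rises to a double bond, and C4-O6 drops to a single bond. At the saddle point the reacting atoms H5, O5, C2, H2, C4 and O6 form a ring of six atoms. New on the product side are formaldehyde, `[CH2:2]=[O:5]`, and the diol `C=C(C)[CH:4](O)[OH:6]`, where C4 now bears the former H2 and two hydroxyl groups, one of them made up of O6 and H5. Both barriers are electronic energies in the gas phase, counted from the separated molecules, on geometries from B3LYP-D3(BJ)/def2-SVP. This step's barrier reads 39.4 kcal/mol at B3LYP/def2-SVP and 35.3 kcal/mol at B3LYP-D3(BJ)/def2-SVP, a move by -4.1 kcal/mol. In its class, 30 steps computed alike, the same change comes to -4.2 kcal/mol in the median and to between -5.1 kcal/mol and -3.3 kcal/mol in eight of ten: this step lies inside that span. A next step of this class computed alike: its barrier at B3LYP/def2-SVP plus the class's median, give or take 0.9 kcal/mol, is what to expect at B3LYP-D3(BJ)/def2-SVP: it held in eight of ten or more of these steps. If nothing is added, this step's barrier at B3LYP/def2-SVP is 4.1 kcal/mol off the one at B3LYP-D3(BJ)/def2-SVP; with the median added the sum reads 35.2 kcal/mol and misses by 0.1 kcal/mol: within the allowance. This step is itself among the 30 steps counted.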